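Note to self, starting from the groups on the left of `O=[C:8](O)[CH3:6].N=[C:7]=[NH:4]>>[H]/N=[C:7](/[NH:4][C:8](=O)O)[CH3:6]`. In `[CH3:6][C:8](=O)O`, acetic acid, C8 is the carboxyl carbon: it carries a doubly bonded oxygen and a hydroxyl group, and the methyl carbon C6 sits right next to it. In `N=[C:7]=[NH:4]`, carbodiimide, C7 is the central carbon, doubly bonded to a nitrogen on each side; one of these nitrogens is N4, and each nitrogen carries one hydrogen.

The class of this step gathers steps that start from two molecules, drawn from a public data set and recomputed alike, in each of which, as here, a carbon-carbon bond forms, a carbon-nitrogen bond forms, a carbon-carbon bond breaks and a carbon-nitrogen double bond becomes a single bond. Of a structure only the changing bonds, and which of them have an atom in common, decide on membership; 10 non-hydrogen atoms is the largest member's size.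

In this step the carbon-carbon bond that forms is C6-C7, which ties the methyl carbon of the acid to the central carbon of the carbodiimide. The carbon-carbon bond that breaks is C6-C8, the link between that methyl carbon and the carboxyl carbon. The carbon-nitrogen bond that forms is N4-C8, which puts the carboxyl carbon on the nitrogen. N4-C7 drops to a single bond. At the saddle point the reacting atoms C6, C7, N4 and C8 form a ring of four atoms. New in the product `[H]/N=[C:7](\[CH3:6])[NH:4][C:8](=O)O`: C7 now bears the methyl group, and N4 bears the carboxyl group.

Both barriers are electronic energies in the gas phase, counted from the separated molecules, on geometries from B3LYP-D3(BJ)/def2-SVP. At B3LYP-D3(BJ)/def2-SVP this step's barrier is 73.2 kcal/mol, at ωB97M-V/def2-TZVP 77.9 kcal/mol: a move by +4.7 kcal/mol. Of its class 44 steps are computed alike: for them that move has a median of +5.5 kcal/mol, and eight of ten lie between +3.4 kcal/mol and +7.5 kcal/mol: this step lies inside that span. An estimate for a next step of the class computed alike: its barrier at B3LYP-D3(BJ)/def2-SVP and the class's median on top, 2.1 kcal/mol either way, for the barrier at ωB97M-V/def2-TZVP; eight of ten or more of the counted steps bear that out. Taken as it is, this step's barrier at B3LYP-D3(BJ)/def2-SVP misses the one at ωB97M-V/def2-TZVP by 4.7 kcal/mol; the sum with the median, 78.7 kcal/mol, is 0.8 kcal/mol off, within the allowance. This step belongs to the 44 steps counted.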